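Question: which bonds does this step make and change, and what does the calculation find for it?

The nitrile imine `[CH:2]#[N+:6][NH-:7]` has a single hydrogen on C2 and another on N7, with the formal positive charge on N6 and the formal negative charge on N7. The imine `C/[CH:3]=[N:9]/c1ccc([N+](=O)[O-])cc1` has a methyl group and a hydrogen on C3 and a para-nitrophenyl group on N9. The product side is one molecule, `C[C@H:3]1[NH:7][N:6]=[CH:2][N:9]1c1ccc([N+](=O)[O-])cc1`. The step drawn here, read from left to right, is a 1,3-dipolar cycloaddition of a nitrile imine to an imine.

The ends of the nitrile imine are C2 and N7, and the ends of the imine's double bond are C3 and N9. Two bonds form: C2-N9 joins the terminal carbon of the nitrile imine to the aryl-bearing nitrogen, and N7-C3 joins the terminal nitrogen to the methyl-bearing carbon. The atoms C2, N6, N7, C3 and N9 then make up a ring of five atoms, two carbons and three nitrogens. No bond is broken outright. N9-C3 drops to a single bond, and C2-N6 drops to a double bond, the one double bond of the ring. The formal charges on N6 and N7 are gone on the product side. C3 is a new stereocentre, drawn with one configuration.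

For both reaction energies the reactant side's energy is taken off the product side's: a difference between the separate, relaxed molecules of the two sides; everything here is at B3LYP-D3(BJ)/def2-SVP in the gas phase, the geometries and harmonic frequencies too; the class is one in which two molecules become one; 298.15 K, every species an ideal gas at 1 atm. This step's reaction energy: -61.0 kcal/mol in electronic energy, -41.7 kcal/mol in free energy; the correction is +19.3 kcal/mol. +14.5 kcal/mol is the entropy term by itself: two freely moving molecules have become one, which trades translation and rotation for vibration; zero-point energy and thermal enthalpy make up the other +4.8 kcal/mol of the correction. Leaving the class aside and counting all 22,021 computed steps in which two molecules become one, none larger than 28 non-hydrogen atoms, the middle one of the corrections is +18.1 kcal/mol; four in five stay between +16.1 kcal/mol and +19.7 kcal/mol; for a similar step of a class not counted here: add 18.1 kcal/mol to its electronic reaction energy; margin 2.0 kcal/mol. That count is mostly of cycloadditions, though, and a whole class of any kind can lie outside its margin, often at about 15 kcal/mol. Within the class, over 49 counted steps, the correction has its median at +19.2 kcal/mol; +18.1 kcal/mol to +20.5 kcal/mol holds four of five; the step told here stands inside that range. The reaction energy in free energy of a further step of this class is estimated by its electronic reaction energy plus 19.2 kcal/mol, the margin being 1.3 kcal/mol, as far as that range reaches from the median; the margins told here describe the correction's spread, not the reaction energy's accuracy. On this step the coarser rule gives -42.9 kcal/mol against -41.7 kcal/mol computed: 1.2 kcal/mol apart, inside the coarser rule's margin of 2.0 kcal/mol. Worked with the class's median, -61.0 kcal/mol plus 19.2 kcal/mol comes to -41.8 kcal/mol, 0.1 kcal/mol from the computed -41.7 kcal/mol, inside the class's margin of 1.3 kcal/mol; here the class's rule comes nearer.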